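Five atoms make up the ring in which the bonds change, and the reaction as drawn for the cyclopropyl member shows them: `C[C:1](C)=[S+:8][O-:2].C1CC1[C:5]#[CH:6]>>C[C:1]1(C)[S:8][O:2][CH:6]=[C:5]1C1CC1`. Going round the ring, they are C1, S8, O2, C6 and C5. Two bonds form in the same step: C1-C5 forms and O2-C6 forms, and each closes the ring. C1-S8 drops to a single bond. C5-C6 is drawn as a triple bond in the reactant and as a double bond in the product. All twelve members share this ring of five reacting atoms.

What, then, differs from member to member? Every member starts from `CC(C)=[S+][O-]`. The change sits in its partner, on C5, one of the two carbons of the triple bond, while C6 carries a hydrogen throughout. Compare `[CH:6]#[C:5]C1CC1`, `[CH:6]#[C:5]c1cccs1` and `[CH:6]#[C:5]c1ccc([N+](=O)[O-])cc1`. The group therefore stands directly on an atom of the reacting ring. The members fall into three groups as drawn. In the cyclopropyl and isobutyl members, C5 bears a saturated carbon. In the 2-thienyl, 2-furyl and 3-furyl members, it bears a five-membered ring with sulfur or oxygen in it. In the remaining seven, it bears a benzene ring: 4-bromophenyl, 4-nitrophenyl, 3-nitrophenyl, 3,5-difluorophenyl, 4-methoxyphenyl, 3-cyanophenyl and 3-methoxyphenyl.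

How high is the barrier in each member? For all that comes, energies are given in electronic energy at ωB97M-V/def2-TZVP//B3LYP-D3(BJ)/def2-SVP in the gas phase, unless something else is named, and a barrier is counted from the complex of the two partners. Setting a saturated ring beside a bromine-bearing benzene ring, the barrier in electronic energy above the complex of the two partners at ωB97M-V/def2-TZVP//B3LYP-D3(BJ)/def2-SVP in the gas phase for the cyclopropyl member, 30.6 kcal/mol, and that for the 4-bromophenyl member, 30.0 kcal/mol, are about the same. The two nitro members come next: the barrier in electronic energy above the complex of the two partners at ωB97M-V/def2-TZVP//B3LYP-D3(BJ)/def2-SVP in the gas phase for the 4-nitrophenyl member, 29.2 kcal/mol, and that for the 3-nitrophenyl member, 29.2 kcal/mol, are about the same. Taking a sulfur ring and a fluorine-bearing benzene ring, the barrier in electronic energy above the complex of the two partners at ωB97M-V/def2-TZVP//B3LYP-D3(BJ)/def2-SVP in the gas phase for the 2-thienyl member, 30.6 kcal/mol, is higher than that for the 3,5-difluorophenyl member, 29.0 kcal/mol. For an oxygen ring and a methoxy group, the barrier in electronic energy above the complex of the two partners at ωB97M-V/def2-TZVP//B3LYP-D3(BJ)/def2-SVP in the gas phase for the 4-methoxyphenyl member, 31.1 kcal/mol, and that for the 2-furyl member, 30.1 kcal/mol, are about the same. The cyano group meets the other oxygen ring: the barrier in electronic energy above the complex of the two partners at ωB97M-V/def2-TZVP//B3LYP-D3(BJ)/def2-SVP in the gas phase for the 3-cyanophenyl member, 29.3 kcal/mol, is lower than that for the 3-furyl member, 30.4 kcal/mol. Then comes the remaining pair: the barrier in electronic energy above the complex of the two partners at ωB97M-V/def2-TZVP//B3LYP-D3(BJ)/def2-SVP in the gas phase for the 3-methoxyphenyl member, 30.3 kcal/mol, and that for the isobutyl member, 30.2 kcal/mol, are about the same. Over all twelve, the calculation spans a range of 2.1 kcal/mol between the lowest and the highest value of the barrier in electronic energy above the complex of the two partners at ωB97M-V/def2-TZVP//B3LYP-D3(BJ)/def2-SVP in the gas phase in the series.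

Where on the path does the saddle point stand? To speak of that, by bond order is meant the Wiberg bond order in the IAO basis, at B3LYP-D3(BJ)/def2-SVP. In these terms, the transition state is early in all twelve members.

Do the two new bonds keep pace with each other? C1-C5 and O2-C6 are about equally far along at the transition state of the cyclopropyl member, with a synchronicity of 1.00 at the transition state of the cyclopropyl member. At the transition state of the isobutyl member, C1-C5 and O2-C6 are about equally far along, with a synchronicity of 0.97 at the transition state of the isobutyl member. O2-C6 is further along than C1-C5 at the transition state of the 4-nitrophenyl member, with a synchronicity of 0.62 at the transition state of the 4-nitrophenyl member.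

How long is each forming bond at the saddle point? With a saturated carbon on C5, the optimised structures have C1-C5 at 2.31 Å and O2-C6 at 2.05 Å at the transition state of the cyclopropyl member and C1-C5 at 2.30 Å and O2-C6 at 2.06 Å at the transition state of the isobutyl member. The rings with sulfur or oxygen have C1-C5 at 2.53 Å and O2-C6 at 1.87 Å at the transition state of the 2-thienyl member; C1-C5 at 2.49 Å and O2-C6 at 1.89 Å at the transition state of the 2-furyl member; and C1-C5 at 2.44 Å and O2-C6 at 1.93 Å at the transition state of the 3-furyl member. Among the benzene rings, the methoxy pair has C1-C5 at 2.45 Å and O2-C6 at 1.92 Å at the transition state of the 4-methoxyphenyl member and C1-C5 at 2.46 Å and O2-C6 at 1.90 Å at the transition state of the 3-methoxyphenyl member. The halogen pair has C1-C5 at 2.49 Å and O2-C6 at 1.89 Å at the transition state of the 4-bromophenyl member and C1-C5 at 2.51 Å and O2-C6 at 1.87 Å at the transition state of the 3,5-difluorophenyl member. The cyano and nitro members have C1-C5 at 2.52 Å and O2-C6 at 1.87 Å at the transition state of the 3-cyanophenyl member; C1-C5 at 2.52 Å and O2-C6 at 1.86 Å at the transition state of the 3-nitrophenyl member; and C1-C5 at 2.65 Å and O2-C6 at 1.80 Å at the transition state of the 4-nitrophenyl member.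

Does the C1-C5 distance at the transition state go along with the barrier?

Among the twelve members, in every pair that differs in both, the lower barrier in electronic energy above the complex of the two partners at ωB97M-V/def2-TZVP//B3LYP-D3(BJ)/def2-SVP in the gas phase goes with the longer C1-C5 distance at the transition state; in four further pairs the barrier differs though that distance does not.

And the O2-C6 distance at the transition state?

Among the twelve members, in every pair that differs in both, the lower barrier in electronic energy above the complex of the two partners at ωB97M-V/def2-TZVP//B3LYP-D3(BJ)/def2-SVP in the gas phase goes with the shorter O2-C6 distance at the transition state; in six further pairs the barrier differs though that distance does not.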